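On seeing `C/[N+:4]([CH2-:7])=[CH:2]\C.c1cc(C[C:6]#[CH:8])co1>>C[N:4]1[CH2:7][CH:8]=[C:6](Cc2ccoc2)[C@H:2]1C`, a forecaster's first thought would go to the triple bond and to the methylene link that ties it to the furan ring. The forecaster judged the furan too remote to conjugate with that bond.

As drawn, from left to right, this step is a 1,3-dipolar cycloaddition of an azomethine ylide to an alkyne. Partner A is `[CH2-:7]/[N+:4](C)=[CH:2]/C`, which bears C2, N4 and C7, and partner B is `[CH:8]#[C:6]Cc1ccoc1`, which bears C6 and C8. In the drawing, N4 carries the positive charge, C7 is a methylene end with the formal negative charge, and C2 bears a methyl group. C8 is the terminal alkyne carbon, and C6 bears the methylene that leads to the furan ring. Two bonds form, C2-C6 and C7-C8, and a ring of five atoms closes through N4. C2-N4 drops to a single bond, and C6-C8 remains as the double bond of the product, `C[C@@H]1C(Cc2ccoc2)=CCN1C`.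

The forecaster pictured the filled orbital of the ylide donating into the empty orbital of the alkyne. It reasoned that the barrier would get no relief from an alkyne that carried no electron-withdrawing group. The alkyne would also have to bend, at added cost. The forecaster reasoned that the methylene C7 and the terminal carbon C8 would approach most easily. That pair should therefore have the shorter bond at the transition state. C2 with its methyl group and C6 with its furan-bearing methylene were expected to stay at the longer distance. The forecaster assumed that charge residing on the substituted carbon C2 would keep that bond long as well. The forecaster argued that the ring closure should be strongly exothermic, since two sigma bonds would form at the expense of pi bonds only. It concluded that the transition state should be early, with both forming bonds still stretched beyond single-bond length.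

The optimised transition state comes next, beginning at the terminal end of the alkyne, where it has a C7-C8 distance of 2.52 Å at the transition state. The forecast of 2.20 Å for C7-C8 proved 0.32 Å too short. At the opposite end of the alkyne, the structure has a C2-C6 distance of 2.61 Å. The forecast of 2.40 Å for C2-C6 proved 0.21 Å too short. The product end of the path has a C2-C6 distance of 1.53 Å at the product end of the path and a C7-C8 distance of 1.51 Å.

How far have these bonds come at that point? By bond order is meant the Wiberg bond order in the IAO basis, by charge the IAO charge, at B3LYP-D3(BJ)/def2-SVP. C2-C6 stands at 15% of its change in bond order at the transition state, and C7-C8 stands at 17% of its change in bond order. On average the two forming bonds stand at 16% of their change in bond order, and the structure has a synchronicity of 0.94 at the transition state. At the transition state, C7-C8 and C2-C6 are about equally far along. The bonds of the partners themselves stand at a C2-N4 bond order of 1.34 at the transition state, a C7-N4 bond order of 1.34 and a C6-C8 bond order of 2.68. Now the position of the saddle point along the path. The blind forecast that the transition state would be early holds: the transition state is early. As for the course of the reaction, the path runs in one stage.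

The energies remain. Unless something else is named, barriers are counted from the complex of the two partners and given in free energy (harmonic, 1 atm), in the gas phase, at ωB97M-V/def2-TZVP//B3LYP-D3(BJ)/def2-SVP. What it costs to bring each partner into shape appears in the comparison of the two: the electronic distortion energy of partner B at B3LYP-D3(BJ)/def2-SVP in the gas phase, 5.5 kcal/mol, is larger than that of partner A, 3.2 kcal/mol. Between the partners so shaped, the calculation finds an electronic interaction energy of -13.9 kcal/mol between the two distorted partners at the transition state at B3LYP-D3(BJ)/def2-SVP in the gas phase. For the frontier orbitals, the gap from the HOMO of partner A to the LUMO of partner B at B3LYP-D3(BJ)/def2-SVP, 4.0 eV, is smaller than the gap from the HOMO of partner B to the LUMO of partner A at B3LYP-D3(BJ)/def2-SVP, 6.5 eV. Over the whole step comes a -74.6 kcal/mol reaction energy between the minima at the two ends of the path, in free energy (harmonic, 1 atm) at ωB97M-V/def2-TZVP//B3LYP-D3(BJ)/def2-SVP in the gas phase. The climb to the saddle point comes out as a barrier of 5.5 kcal/mol above the complex of the two partners, in free energy (harmonic, 1 atm) at ωB97M-V/def2-TZVP//B3LYP-D3(BJ)/def2-SVP in the gas phase. The blind forecast of 19.0 kcal/mol for the barrier in free energy (harmonic, 1 atm) above the complex of the two partners at ωB97M-V/def2-TZVP//B3LYP-D3(BJ)/def2-SVP in the gas phase proved 13.5 kcal/mol too high.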